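Read from the drawn structures, the diene `[CH2:3]=[CH:7]/[CH:9]=[CH:2]/Br` is a chain of four carbons, C2, C9, C7 and C3. C2 bears a bromine atom, while C3 is an unsubstituted methylene end. In the partner `CN1C(=O)[CH:1]=[CH:5]C1=O`, C1 and C5 are joined by a double bond inside a five-membered ring, and each of them sits next to a carbonyl group; the ring nitrogen carries a methyl group. C3-C1 forms and C2-C5 forms. C7-C9 rises to a double bond, and each of C3-C7, C9-C2 and C1-C5 drops to a single bond. The reacting atoms make up a ring of six at the transition state, which is the exo one, and the product is `CN1C(=O)[C@H]2[C@H](CC=C[C@@H]2Br)C1=O`.

The forecaster reasoned that the two carbonyl groups beside C1 and C5 would pull electron density from the alkene and make the climb easier than for a plain alkene. It thought that the bromine on C2 would change the reactivity of the diene only slightly, and that it might slow the closure at that end. The diene was expected to pay a small price for reaching the shape needed for ring closure. The exo arrangement was expected to add a further penalty. For the reaction energy, the forecaster argued that exchanging two pi bonds for two sigma bonds should release much energy, and that the fused ring system should take some of it back.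

A convention is needed for what comes next: barriers are counted from the separated molecules; unless something else is named they are given in electronic energy, in the gas phase, at ωB97M-V/def2-TZVP//B3LYP-D3(BJ)/def2-SVP. For the height of the saddle point, the blind forecast of 17.0 kcal/mol for the barrier in electronic energy above the separated molecules at ωB97M-V/def2-TZVP//B3LYP-D3(BJ)/def2-SVP in the gas phase was 0.7 kcal/mol too high, which counts as a hit. The blind forecast of -40.0 kcal/mol for the reaction energy in electronic energy between the separate, relaxed molecules of the two sides at ωB97M-V/def2-TZVP//B3LYP-D3(BJ)/def2-SVP in the gas phase was 12.3 kcal/mol too high.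

One and the same saddle point carries several values once the level of theory is varied: with the saddle point and the minima on both sides kept as optimised at B3LYP-D3(BJ)/def2-SVP, the barrier in electronic energy above the separated molecules in the gas phase comes to 9.3 kcal/mol at B3LYP-D3(BJ)/def2-SVP, 9.1 kcal/mol at B3LYP-D3(BJ)/6-31G(d), 13.1 kcal/mol at B3LYP-D3(BJ)/def2-TZVP and 16.3 kcal/mol at ωB97M-V/def2-TZVP. Set against the geometry's own level, in electronic energy in the gas phase, the change from B3LYP-D3(BJ)/def2-SVP to B3LYP-D3(BJ)/6-31G(d)//B3LYP-D3(BJ)/def2-SVP moves the barrier, counted from the separated molecules, by 0.2 kcal/mol, which counts as about the same. With the triple-zeta basis, in electronic energy in the gas phase, the change from B3LYP-D3(BJ)/def2-SVP to B3LYP-D3(BJ)/def2-TZVP//B3LYP-D3(BJ)/def2-SVP raises the barrier, counted from the separated molecules, by 3.7 kcal/mol.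

What remains is the surroundings of the molecules. Going from the gas phase to a conductor-like polarizable continuum model of toluene at B3LYP-D3(BJ)/def2-SVP, in electronic energy, moves the barrier, counted from the separated molecules, by 0.2 kcal/mol, which counts as about the same. Going from the gas phase to the SMD (solvation model based on density) continuum model of toluene at B3LYP-D3(BJ)/def2-SVP, in electronic energy, moves the barrier, counted from the separated molecules, by 0.7 kcal/mol, which counts as about the same. Going from the gas phase to a conductor-like polarizable continuum model of acetonitrile at B3LYP-D3(BJ)/def2-SVP, in electronic energy, moves the barrier, counted from the separated molecules, by 0.6 kcal/mol, which counts as about the same. Finally, going from the gas phase to the SMD (solvation model based on density) continuum model of acetonitrile at B3LYP-D3(BJ)/def2-SVP, in electronic energy, moves the barrier, counted from the separated molecules, by 0.2 kcal/mol, which counts as about the same.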